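Start at the isopropyl group of `c1(Br)cc[c:5](cc1)-[n:3]1[c:4](-[c:1]2[c:6](cc(Cl)c[cH:7]2)[Cl:8])[n:2]c(c1C(C)C)-c1sc(C(C)(C)C)nn1`, which is compound P. That group sits on a carbon of an imidazole ring, and the next ring carbon holds a thiadiazole capped by a tert-butyl group. Go on past N2 and you reach C4, the carbon between the ring nitrogens, where a chlorinated phenyl ring hangs by C1-C4. That phenyl ring has a second chlorine opposite C1, away from the pivot, and N3 carries a bromophenyl ring through N3-C5.

Now take `c1[c:12](-[c:11]2[n:14](-[c:10]3[c:13](Cl)ccc[cH:15]3)[n:16]c(C(F)F)c2)ccc(NS(C)(=O)=O)c1`, which is compound Q, from its methanesulfonamide end. That nitrogen sits on a phenyl ring, and the opposite carbon of the ring, C12, is bonded to C11 of a pyrazole. The pyrazole holds a difluoromethyl group on the carbon beside N16, and N14 carries a chlorinated phenyl ring through N14-C10.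

The step, each time, is the passage of two linked aromatic rings through a common plane. In each drawing a chlorinated phenyl ring hangs from an azole by one single bond. The difference lies at the azole end of that bond, a carbon in compound P and a nitrogen in compound Q. The origin of the geometries and energies is a neural network potential, OrbMol v2.

Look at compound P first. Around C1-C4 of compound P, N3 bears an aryl ring, N2 is bare, C6 bears a chlorine and C7 bears a hydrogen. In the flat form of compound P C6 lines up with N2, and C7 with N3. At the transition state the twist of one ring against the other of compound P comes to 0°; it is about 80° in the first minimum and about 80° in the second minimum. On the edge where C6 of compound P faces N2, the closest contact at the saddle point is Cl8···N2 at 2.87 Å. The group joined through N3-C5 of compound P turns as well. Now for the energies. The zero is the starting form, with gas-phase electronic energy. The turn costs a climb of 7.1 kcal/mol to the saddle point for compound P. A single starting conformer stands behind each barrier. End minus start of compound P is 0.0 kcal/mol, too little to call one the lower. The potential mimics ωB97M-V in def2-TZVPD.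

Compound Q follows the same order of reading. Next to the axis of compound Q, N16 is bare, C11 bears an aryl ring, C15 bears a hydrogen and C13 bears a chlorine. At the transition state C11 of compound Q faces C15 and N16 faces C13. The angle between the two ring planes of compound Q moves from about 75° through 0° at the transition state to about 75°. On the edge where C11 of compound Q faces C15, the closest contact at the transition state is C12···H15 at 2.20 Å. C12-C11 of compound Q turns as well on the way. The path goes through a saddle point 12.4 kcal/mol above the start for compound Q. The end of compound Q lies at 0.0 kcal/mol against the start, which counts as level. Each molecule has one computed transition state here, and more may exist. Put the numbers for the pair together now. Compound P passes over a barrier 5.3 kcal/mol lower than that of compound Q. Keep in mind that the atom at the azole end and the groups further out both change between these drawings. These are different molecules, so a gap in barrier need not come from the axis alone.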